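Which bonds have to be made and broken in `Cl[C:8]([CH:5]=[CH2:4])=[CH2:2].N#Cc1cccc([CH:7]=[O:9])c1>>N#Cc1cccc([C@@H:7]2[CH2:2][C:8](Cl)=[CH:5][CH2:4][O:9]2)c1`? C2-C7 forms between a methylene end of the diene and the aldehyde carbon, and C4-O9 forms between the other methylene end and the aldehyde oxygen. In the same step C2-C8 drops to a single bond, C5-C4 drops to a single bond and C7-O9 drops to a single bond, while C8-C5 rises to a double bond. The chlorine stays on C8, and the cyanophenyl ring stays on C7. In the product, C7, C2, C8, C5, C4 and O9 make up a six-membered ring.

As drawn, from left to right, this step is a hetero-Diels-Alder reaction of a diene with a heterodienophile.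

The saddle point between the two ends is exo, with the reacting atoms in a ring of six atoms. What has to be known before anyone quotes a barrier for it? There is one saddle point, yet which energy is being quoted, and from which zero? How high does the saddle point stand in each kind of energy, and what does each change of bookkeeping do to the number? Each of these questions concerns the accounting and leaves the structures as drawn.

Start with the convention: unless something else is named, an energy here is an electronic energy at ωB97M-V/def2-TZVP on geometries from B3LYP-D3(BJ)/def2-SVP in the gas phase and a barrier is counted from the separated molecules. On those terms the step carries a 25.2 kcal/mol barrier at ωB97M-V/def2-TZVP//B3LYP-D3(BJ)/def2-SVP in the gas phase, in electronic energy, above the separated molecules. Is a bare electronic number enough for molecules that vibrate? The next kind of energy brings a 26.9 kcal/mol barrier at ωB97M-V/def2-TZVP//B3LYP-D3(BJ)/def2-SVP in the gas phase, in electronic energy with zero-point energy, above the separated molecules.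

What has to be known next is the thermal part. Enthalpy brings a 26.2 kcal/mol barrier at ωB97M-V/def2-TZVP//B3LYP-D3(BJ)/def2-SVP in the gas phase, in enthalpy, above the separated molecules. Set beside the electronic value, the barrier, counted from the separated molecules, moves by 1.0 kcal/mol when enthalpy takes the place of electronic energy at B3LYP-D3(BJ)/def2-SVP in the gas phase: the two values count as about the same.

A sceptic still has to ask for the quantity that enters a rate constant. The free energy of activation is the difference in Gibbs free energy between the transition state and the reactants, each taken in a stated standard state at a stated temperature. The harmonic treatment gives a 39.9 kcal/mol barrier at ωB97M-V/def2-TZVP//B3LYP-D3(BJ)/def2-SVP in the gas phase, in free energy (harmonic, 1 atm), above the separated molecules. The barrier, counted from the separated molecules, rises by 14.7 kcal/mol when free energy (harmonic, 1 atm) takes the place of electronic energy at B3LYP-D3(BJ)/def2-SVP in the gas phase.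

Does the handling of the low modes matter? The treatment after Grimme gives a 41.0 kcal/mol barrier at ωB97M-V/def2-TZVP//B3LYP-D3(BJ)/def2-SVP in the gas phase, in free energy (low modes after Grimme, 1 atm), above the separated molecules. The barrier, counted from the separated molecules, rises by 15.8 kcal/mol when free energy (low modes after Grimme, 1 atm) takes the place of electronic energy at B3LYP-D3(BJ)/def2-SVP in the gas phase.

And what of the standard state? The molar standard state, with harmonic modes, gives a 38.0 kcal/mol barrier at ωB97M-V/def2-TZVP//B3LYP-D3(BJ)/def2-SVP in the gas phase, in free energy (harmonic, 1 M), above the separated molecules. Paired with the treatment after Grimme, that standard state gives a 39.1 kcal/mol barrier at ωB97M-V/def2-TZVP//B3LYP-D3(BJ)/def2-SVP in the gas phase, in free energy (low modes after Grimme, 1 M), above the separated molecules.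

Where does the step lead? The step has a reaction energy of -23.0 kcal/mol at ωB97M-V/def2-TZVP//B3LYP-D3(BJ)/def2-SVP in the gas phase, in electronic energy, between the minima at the two ends of the path. It has a reaction energy of -19.5 kcal/mol at B3LYP-D3(BJ)/def2-SVP in the gas phase, in electronic energy, between the minima at the two ends of the path.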